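Which bonds change in the step `[H]/[C-:4]=[N+:1](\N)C=C.C#[CH:3]>>C#[C:3][CH2:4][N:1](N)C=C`, and what does its barrier say for a next step of its class?

On the left stand two molecules. In `[H]/[C-:4]=[N+:1](\N)C=C` the reacting carbon C4 carries one hydrogen of its own and a formal negative charge, and a drawn double bond joins it to N1, which carries the formal positive charge. N1 bears two further groups, an amino group and a vinyl group, and their atoms are unlabelled. N1 is the one heavy atom bonded to C4 as drawn. The partner `C#[CH:3]` is acetylene, a neutral molecule of two carbons joined by a triple bond. Its labelled end, C3, bears H3, and the other carbon bears a hydrogen of its own. The triple bond is drawn on both sides of the arrow.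

A class means here the same pattern of bonds that form, break or change their order, between the same elements; its members are steps of two public data sets, computed anew.

Four named atoms take part: C4, N1, C3 and H3. The C3-H3 bond breaks. The C4-H3 bond forms, and the C4-C3 bond forms in the same step, so two new bonds meet at the one carbon C4. The C4-N1 bond drops to a single bond. At the saddle point C3, H3 and C4 form a ring of three atoms, and the C4-N1 bond lies outside that ring. The product `C#[C:3][CH2:4][N:1](N)C=C` is neutral as drawn: C4 is now a methylene carbon that bears the former H3 and its original hydrogen and links N1 to C3, and C3 bears C4 in the place of H3.

Electronic energies in the gas phase, barriers from the separated molecules; both levels on geometries from B3LYP-D3(BJ)/def2-SVP.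

+0.1 kcal/mol: by so much this step's barrier moves from M06-2X/def2-TZVP, 22.0 kcal/mol, to ωB97M-V/def2-TZVP, 22.1 kcal/mol. Over 48 steps of the class, computed alike, that change has a median of +1.0 kcal/mol; its middle eight tenths run from +0.1 kcal/mol to +1.9 kcal/mol: this step lies at the lower edge of that span. For a next step of this class computed alike: add the class's median to the barrier at M06-2X/def2-TZVP and allow for 0.9 kcal/mol: in eight of ten or more of these steps the sum lay that near the barrier at ωB97M-V/def2-TZVP. This step's own sum, 23.0 kcal/mol, misses its barrier at ωB97M-V/def2-TZVP by 0.9 kcal/mol: within the allowance; with nothing added the two barriers lie 0.1 kcal/mol apart; this step is one of the 48 steps counted.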